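What sits on and next to the reacting atoms can be read off the drawing: `C[C:7]1=[CH:9][C:2](=O)[C@H:3]1c1ccco1>>C/[C:7]([CH:9]=[C:2]=O)=[CH:3]\c1ccco1`.

As drawn, from left to right, this step is an electrocyclic ring opening of a cyclobutenone to a vinylketene.

What is the molecule on the left? It holds a four-membered carbon ring with a ketone in it. C2 is the ketone carbon, and its neighbours in the ring are C3 and C9. C3 is a stereocentre that bears one hydrogen and a furan ring, attached through the furan carbon next to the furan oxygen. C7 bears a methyl group, and C9 bears one hydrogen.

What is the molecule on the right? It is an open chain of C3, C7, C9 and C2, with the furan ring at the C3 end and the oxygen at the C2 end. As drawn, the methyl group and the furan ring stand on the same side of the double bond at C7.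

Which bonds differ between the two sides? C2-C3 breaks, and C2 and C3 are no longer joined. C2-C9 rises to a double bond, and C7-C3 rises to a double bond. C9-C7 drops to a single bond.

The energies are electronic, in the gas phase; both levels are run on one set of geometries, from B3LYP-D3(BJ)/def2-SVP; by reaction energy is meant the difference between the minima at the two ends of the path.

This step's reaction energy reads -3.1 kcal/mol at M06-2X/def2-TZVP and 0.2 kcal/mol at ωB97M-V/def2-TZVP, a shift of +3.3 kcal/mol; the reaction energy's sign turns between the two levels.

For this class (127 counted steps), the median shift is +2.6 kcal/mol, with eight of ten between +2.1 kcal/mol and +3.4 kcal/mol; among those counted, this step lies inside that span.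

For a further step in this class, the reaction energy at ωB97M-V/def2-TZVP is estimated as the one at M06-2X/def2-TZVP plus 2.6 kcal/mol, with a margin of 0.8 kcal/mol (how far the span above reaches from its median); the margin tells how well the one level can stand in for the other in this class, not how accurate either is.

On this step: -3.1 kcal/mol plus 2.6 kcal/mol gives -0.5 kcal/mol, where ωB97M-V/def2-TZVP gives 0.2 kcal/mol; 0.7 kcal/mol apart, inside the margin.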